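In `CCC[C:2]1=[CH:9][C@H:11]2[CH2:1][CH2:3][C@@H:5]1[C:6](C#N)=[C:4]2C#N>>CCC[c:2]1[cH:9][cH:11][c:4](C#N)[c:6](C#N)[cH:5]1.[CH2:1]=[CH2:3]` the bonds to name are C11-C1 and C5-C3, and both break; the product side shows no bond between two atoms that are unbonded in the reactant. The step drawn here, read from left to right, is a retro-Diels-Alder loss of an alkene from a bicyclooctadiene to an arene. The reactant, `CCC[C:2]1=[CH:9][C@H:11]2[CH2:1][CH2:3][C@@H:5]1[C:6](C#N)=[C:4]2C#N`, is a bicyclic dinitrile whose two bridgehead carbons, C11 and C5, each carry one hydrogen. Three two-carbon bridges join these bridgeheads. One consists of the methylene groups C1 and C3, which are the carbons that leave. A second runs from C11 through C9 to C2 and on to C5, with a double bond between C9 and C2; C9 bears a hydrogen and C2 a propyl group. The third runs from C11 through C4 to C6 and on to C5, with a double bond between C4 and C6, and each of these two carbons bears a cyano group. The product side holds two molecules. The first, `CCC[c:2]1[cH:9][cH:11][c:4](C#N)[c:6](C#N)[cH:5]1`, is a benzene ring made up of C2, C9, C11, C4, C6 and C5, a six-membered ring already present in the reactant; there C11-C9, C11-C4, C2-C5 and C5-C6 are drawn single, and in the product each gains double-bond character. The second, `[CH2:1]=[CH2:3]`, is ethene, the molecule built from the former bridge: C1-C3 rises to a double bond, and each of its carbons is a methylene end.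

Reaction energies are differences between the separate, relaxed molecules of the two sides; the energies are electronic, in the gas phase; one set of geometries, optimised at B3LYP-D3(BJ)/def2-SVP, serves both levels. At B3LYP-D3(BJ)/def2-SVP this step's reaction energy is 4.5 kcal/mol; at ωB97M-V/def2-TZVP it is 6.9 kcal/mol: a shift of +2.4 kcal/mol. Over 149 counted steps of this class, the shift has a median of +3.6 kcal/mol, eight of ten from +2.4 kcal/mol to +5.3 kcal/mol; this step is among those counted and lies at the lower end of that span. With a further step of this class in hand, the estimate of the reaction energy at ωB97M-V/def2-TZVP is the value at B3LYP-D3(BJ)/def2-SVP plus 3.6 kcal/mol; the margin is 1.7 kcal/mol, that span's farthest reach from its median; the margin tells how well the one level can stand in for the other in this class, not how accurate either is. For this step the rule yields 4.5 kcal/mol plus 3.6 kcal/mol, that is 8.1 kcal/mol; at ωB97M-V/def2-TZVP the calculation gives 6.9 kcal/mol; 1.2 kcal/mol apart, inside the margin.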